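How high is the barrier of this step, and how much does that number differ from one level of theory to another?

Good question; let us start from the drawing: `c1csc(/[CH:2]=[CH:9]/[CH:1]=[CH2:5])c1.FC[CH:3]=[O:4]>>FC[C@@H:3]1[CH2:5][CH:1]=[CH:9][C@@H:2](c2cccs2)[O:4]1`. C2 carries the thiophene ring and has a double bond to C9. At the other end of the chain, C5 is a methylene end with a double bond to C1. C3 is the aldehyde carbon: it bears the fluoromethyl group and has a double bond to O4. The step drawn here, read from left to right, is a hetero-Diels-Alder reaction of a diene with a heterodienophile. Two bonds form, C5-C3 and C2-O4, and the drawn product holds a six-membered ring. C1-C9 rises to a double bond, C5-C1 drops to a single bond, C9-C2 drops to a single bond, and C3-O4 drops to a single bond.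

The saddle point and the minima on both sides were optimised at B3LYP-D3(BJ)/def2-SVP. At that saddle point the reacting atoms form a ring of six atoms, and its shape is exo. Every other level is a single point on those geometries. So how high is the barrier at the geometry's own level, and what does each other level give?

Unless something else is named, barriers are counted from the separated molecules and given in electronic energy, in the gas phase, at B3LYP-D3(BJ)/def2-SVP. The step comes out with a 16.0 kcal/mol barrier above the separated molecules, in electronic energy at B3LYP-D3(BJ)/def2-SVP in the gas phase. Now take the single points, one name after another. The opening level yields a 21.9 kcal/mol barrier above the separated molecules, in electronic energy at B3LYP/6-31G(d)//B3LYP-D3(BJ)/def2-SVP in the gas phase. With the basis set swapped, the calculation arrives at a 22.9 kcal/mol barrier above the separated molecules, in electronic energy at B3LYP/def2-SVP//B3LYP-D3(BJ)/def2-SVP in the gas phase. The next name brings a 15.1 kcal/mol barrier above the separated molecules, in electronic energy at B3LYP-D3(BJ)/6-31G(d)//B3LYP-D3(BJ)/def2-SVP in the gas phase. That name with a third basis set gives a 19.3 kcal/mol barrier above the separated molecules, in electronic energy at B3LYP-D3(BJ)/def2-TZVP//B3LYP-D3(BJ)/def2-SVP in the gas phase. The closing level, with a different name again, has a 22.5 kcal/mol barrier above the separated molecules, in electronic energy at ωB97X-D/def2-TZVP//B3LYP-D3(BJ)/def2-SVP in the gas phase.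

What about the two ends of the step? The geometry's own level has a reaction energy of -24.3 kcal/mol between the separate, relaxed molecules of the two sides, in electronic energy at B3LYP-D3(BJ)/def2-SVP in the gas phase. The opening single point has a reaction energy of -16.4 kcal/mol between the separate, relaxed molecules of the two sides, in electronic energy at B3LYP/6-31G(d)//B3LYP-D3(BJ)/def2-SVP in the gas phase. Its partner with the swapped basis set shows a reaction energy of -16.6 kcal/mol between the separate, relaxed molecules of the two sides, in electronic energy at B3LYP/def2-SVP//B3LYP-D3(BJ)/def2-SVP in the gas phase. The next name comes with a reaction energy of -24.1 kcal/mol between the separate, relaxed molecules of the two sides, in electronic energy at B3LYP-D3(BJ)/6-31G(d)//B3LYP-D3(BJ)/def2-SVP in the gas phase. Its third basis set yields a reaction energy of -16.8 kcal/mol between the separate, relaxed molecules of the two sides, in electronic energy at B3LYP-D3(BJ)/def2-TZVP//B3LYP-D3(BJ)/def2-SVP in the gas phase. The closing level stands at a reaction energy of -24.1 kcal/mol between the separate, relaxed molecules of the two sides, in electronic energy at ωB97X-D/def2-TZVP//B3LYP-D3(BJ)/def2-SVP in the gas phase.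

Now return to the barrier and ask how far each single point lies from the geometry's own level, in the same order. For the opening level, going from B3LYP-D3(BJ)/def2-SVP to B3LYP/6-31G(d)//B3LYP-D3(BJ)/def2-SVP, in electronic energy in the gas phase, raises the barrier, counted from the separated molecules, by 5.9 kcal/mol. For its partner, going from B3LYP-D3(BJ)/def2-SVP to B3LYP/def2-SVP//B3LYP-D3(BJ)/def2-SVP, in electronic energy in the gas phase, raises the barrier, counted from the separated molecules, by 6.9 kcal/mol. For the next name, going from B3LYP-D3(BJ)/def2-SVP to B3LYP-D3(BJ)/6-31G(d)//B3LYP-D3(BJ)/def2-SVP, in electronic energy in the gas phase, moves the barrier, counted from the separated molecules, by 0.9 kcal/mol: the two values count as about the same. With the third basis set, going from B3LYP-D3(BJ)/def2-SVP to B3LYP-D3(BJ)/def2-TZVP//B3LYP-D3(BJ)/def2-SVP, in electronic energy in the gas phase, raises the barrier, counted from the separated molecules, by 3.3 kcal/mol. Finally, going from B3LYP-D3(BJ)/def2-SVP to ωB97X-D/def2-TZVP//B3LYP-D3(BJ)/def2-SVP, in electronic energy in the gas phase, raises the barrier, counted from the separated molecules, by 6.5 kcal/mol.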